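Bonds to make and break in `CC(C)[C:1](=O)[O:6]/[C:4](C)=[CH:3]\[C:9](C(F)(F)F)=[O:2]>>CC(C)[C:1](=O)[O:2]/[C:9](C(F)(F)F)=[CH:3]\[C:4](C)=[O:6]`: O2-C1 forms and O6-C1 breaks, and the acyl carbon C1 moves from one oxygen to the other. The reactant is an enol ester. C1 is its ester carbonyl carbon, with an isopropyl group on it and a carbonyl oxygen of its own that carries no label; this acyl group is an isobutyryl group. O6 links C1 to C4, the enol carbon, which bears a methyl group and is double-bonded to C3. C3 carries one hydrogen and is joined to C9, a ketone carbon with the trifluoromethyl group on it and O2 as its carbonyl oxygen. Three carbons separate the two oxygens: C4, C3 and C9. Along that chain, C9-C3 rises to a double bond, C3-C4 drops to a single bond, O2-C9 drops to a single bond and C4-O6 rises to a double bond. The product is an enol ester again, with the isobutyryl group on O2: C9 is now the enol carbon, and C4 is a methyl ketone carbon with O6 as its carbonyl oxygen.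

This reaction's class has a card (the numbers of one class's reactions, counted together), which rests on 35 reactions of our own computing; each is, as drawn, a 1,5-shift of an acyl group between the two oxygens of an enol ester of a 1,3-dicarbonyl compound; without exception they start from an enol formate, acetate or other ester formed at the acetyl group of a 1,3-diketone, or an enol acetate formed at the formyl group of a 3-oxoaldehyde; in all they have 14 to 23 non-hydrogen atoms. Measured from the minimum at the reactant end of the path, every barrier here is an electronic energy at ωB97M-V/def2-TZVP//B3LYP-D3(BJ)/def2-SVP in the gas phase. The barriers on the card centre on a median of 14.5 kcal/mol and, for eight of ten, stay between 12.4 kcal/mol and 16.6 kcal/mol. How far the median of the others carries as an estimate, the members show: left out in turn and given it, they are missed by 1.1 kcal/mol on the mean; for 77% of them it lies within two kcal/mol. This reaction's own estimate, made without it, is 14.5 kcal/mol. This reaction's calculated barrier is 14.5 kcal/mol. Among the card's barriers this one lies inside the span that holds eight of ten. The estimate meets the calculated barrier to the tenth; the card's mean error is 1.1 kcal/mol. At the saddle point, O2-C1 measures 1.67 Å to 1.78 Å in eight of ten of the card's reactions, 1.75 Å by the card's estimate and 1.81 Å in the calculation; O6-C1 measures 1.68 Å to 1.80 Å in eight of ten of the card's reactions, 1.76 Å by the card's estimate and 1.82 Å in the calculation.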